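Notes to self, starting from the drawn structures. On the pyrone `O=c1[cH:6][cH:5][cH:8][c:9](C(F)(F)F)o1`, C9 bears the trifluoromethyl group and is bonded to the ring oxygen, while C6 is bonded to the ring carbonyl carbon. C8 and C5 each carry one hydrogen. On the alkyne `[CH:2]#[C:3]OC`, C3 bears the methoxy group and C2 bears one hydrogen.

Full step: `O=c1o[c:9](C(F)(F)F)[cH:8][cH:5][cH:6]1.CO[C:3]#[CH:2]>>CO[C:3]1=[CH:2][C@@:9]2(C(F)(F)F)OC(=O)[C@@H:6]1[CH:5]=[CH:8]2`. As drawn, from left to right, this step is a Diels-Alder reaction of a 2-pyrone with an alkyne. Two bonds form, C6-C3 and C9-C2. The ring oxygen and the carbonyl carbon stay in place and bridge C9 and C6 in the product. C5-C8 rises to a double bond, C6-C5 and C8-C9 drop to single bonds, and C3-C2 goes from triple to double.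

The forecaster reasoned that the ring ester and the trifluoromethyl group would make the pyrone electron-poor, and that the methoxy group would make the alkyne electron-rich. It reasoned that charge transfer from the alkyne to the pyrone would lower the barrier. The forecaster thought the pyrone should give up some cyclic delocalization and the alkyne should have to bend, and that both would hold the barrier up. For the overall energy, the forecaster reasoned that turning two pi bonds into two sigma bonds would pay strongly. It expected the lost pyrone conjugation and the bicyclic framework with its bridging lactone to take back part of that gain, which would leave a clearly favourable step, though less so than for an open-chain diene with an alkyne.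

Now the climb itself. Energies are given in electronic energy at ωB97M-V/def2-TZVP//B3LYP-D3(BJ)/def2-SVP in the gas phase, unless something else is named, and a barrier is counted from the separated molecules. For this saddle point the calculation gives a 20.7 kcal/mol barrier in electronic energy above the separated molecules at ωB97M-V/def2-TZVP//B3LYP-D3(BJ)/def2-SVP in the gas phase. The blind forecast of 23.0 kcal/mol for the barrier in electronic energy above the separated molecules at ωB97M-V/def2-TZVP//B3LYP-D3(BJ)/def2-SVP in the gas phase was 2.3 kcal/mol too high.

Second starting point: the complex. The same saddle point then has a 27.1 kcal/mol barrier in electronic energy above the complex of the two partners at ωB97M-V/def2-TZVP//B3LYP-D3(BJ)/def2-SVP in the gas phase. For the gap between the two starting points, counted from the complex of the two partners the barrier in electronic energy at B3LYP-D3(BJ)/def2-SVP in the gas phase is 8.6 kcal/mol higher than counted from the separated molecules. Keep basis-set superposition in mind: with a double-zeta basis, partners that sit close use each other's basis functions, so the complex and the saddle point both come out a few kcal/mol too low relative to the separated molecules.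

Next, hold the geometries fixed and change the method. How far does the number move? Keeping the structures of the saddle point and of the minima on both sides as B3LYP-D3(BJ)/def2-SVP gave them, the barrier in electronic energy above the separated molecules in the gas phase is 16.8 kcal/mol at B3LYP-D3(BJ)/def2-SVP, 24.1 kcal/mol at B3LYP/6-31G(d), 19.2 kcal/mol at M06-2X/6-311+G(d,p), 22.6 kcal/mol at ωB97X-D/6-311+G(d,p) and 20.7 kcal/mol at ωB97M-V/def2-TZVP. Taking the shifts one at a time, in electronic energy in the gas phase, the change from B3LYP-D3(BJ)/def2-SVP to M06-2X/6-311+G(d,p)//B3LYP-D3(BJ)/def2-SVP raises the barrier, counted from the separated molecules, by 2.4 kcal/mol. Next, in electronic energy in the gas phase, the change from B3LYP-D3(BJ)/def2-SVP to ωB97X-D/6-311+G(d,p)//B3LYP-D3(BJ)/def2-SVP raises the barrier, counted from the separated molecules, by 5.8 kcal/mol. The third shift: in electronic energy in the gas phase, the change from B3LYP-D3(BJ)/def2-SVP to B3LYP/6-31G(d)//B3LYP-D3(BJ)/def2-SVP raises the barrier, counted from the separated molecules, by 7.3 kcal/mol.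

Then the medium, with the gas-phase geometry level as reference. For the polar case, going from the gas phase to a conductor-like polarizable continuum model of acetonitrile at B3LYP-D3(BJ)/def2-SVP, in electronic energy, raises the barrier, counted from the separated molecules, by 1.9 kcal/mol. The second model of that solvent: going from the gas phase to the SMD (solvation model based on density) continuum model of acetonitrile at B3LYP-D3(BJ)/def2-SVP, in electronic energy, raises the barrier, counted from the separated molecules, by 1.3 kcal/mol. For the nonpolar case, going from the gas phase to the SMD (solvation model based on density) continuum model of toluene at B3LYP-D3(BJ)/def2-SVP, in electronic energy, moves the barrier, counted from the separated molecules, by 0.5 kcal/mol, which counts as about the same.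

Where the step leads comes next. The step has a reaction energy in electronic energy between the minima at the two ends of the path at ωB97M-V/def2-TZVP//B3LYP-D3(BJ)/def2-SVP in the gas phase that comes to -46.8 kcal/mol. It also has a reaction energy in electronic energy between the minima at the two ends of the path at B3LYP-D3(BJ)/def2-SVP in the gas phase that comes to -41.2 kcal/mol. The calculation adds a reaction energy in electronic energy between the separate, relaxed molecules of the two sides at ωB97M-V/def2-TZVP//B3LYP-D3(BJ)/def2-SVP in the gas phase that comes to -53.2 kcal/mol. The blind forecast of -28.0 kcal/mol for the reaction energy in electronic energy between the separate, relaxed molecules of the two sides at ωB97M-V/def2-TZVP//B3LYP-D3(BJ)/def2-SVP in the gas phase was 25.2 kcal/mol too high.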